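The two partners are drawn as `C[CH:5]=[N+:9]=[N-:4]` and `COC[CH:3]=[C:1](C)C`. In the first, C5 bears one methyl group and one hydrogen and is joined to the central nitrogen N9, which carries a formal positive charge; the terminal nitrogen N4 carries a formal negative charge. In the second, a double bond joins C1 and C3. C1 bears two methyl groups, and C3 bears one hydrogen and a methoxymethyl chain.

Joining the two ends of the first partner to the two alkene carbons closes a five-membered ring, and the ends can be paired with those carbons in two ways. On path 3 and path 4, C5-C1 and N4-C3 form, as drawn for path 4 in `C[CH:5]=[N+:9]=[N-:4].COC[CH:3]=[C:1](C)C>>COC[C@@H:3]1[N:4]=[N:9][C@H:5](C)[C:1]1(C)C`. On path 1 and path 2, C5-C3 and N4-C1 form, as drawn for path 1 in `C[CH:5]=[N+:9]=[N-:4].COC[CH:3]=[C:1](C)C>>COC[C@@H:3]1[C@@H:5](C)[N:9]=[N:4][C:1]1(C)C`. Within each pairing, the two paths differ in the relative configuration of C3 and C5: path 4 leads to `COC[C@@H:3]1[N:4]=[N:9][C@H:5](C)[C:1]1(C)C`, path 3 to `COC[C@H:3]1[N:4]=[N:9][C@H:5](C)[C:1]1(C)C`, path 2 to `COC[C@@H:3]1[C@H:5](C)[N:9]=[N:4][C:1]1(C)C` and path 1 to `COC[C@@H:3]1[C@@H:5](C)[N:9]=[N:4][C:1]1(C)C`. Each product holds a double bond between N4 and N9, and both C1-C3 and C5-N9 drop to single bonds.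

The forecaster reasoned that the methyl-bearing C5 would bond to C3 in preference to C1 with its two methyl groups. It reasoned that the slim N4 would take C1. It expected that C5-C1 would bring a substituted carbon onto a carbon already bearing two methyl groups, and that path 3 and path 4 would therefore sit clearly above path 1 and path 2. The forecaster thought that the trans arrangement of path 1 would lie below the cis arrangement of path 2. It judged that path 3 would be the trans version and would lie below path 4.

For the energies, here the level is ωB97M-V/def2-TZVP//B3LYP-D3(BJ)/def2-SVP in the gas phase, energies are told in electronic energy and a barrier is measured from the separated molecules, save where something else is named. As for the four paths in sequence, the blind forecast that the barriers would rise in the order path 1, path 2, path 3 and path 4 holds as far as the calculation tells them apart: in rising order of the barrier in electronic energy above the separated molecules at ωB97M-V/def2-TZVP//B3LYP-D3(BJ)/def2-SVP in the gas phase: path 1, 15.2 kcal/mol, and path 2, 15.2 kcal/mol, about the same; path 4, 17.0 kcal/mol, and path 3, 17.2 kcal/mol, about the same.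

Between the two paths that share the C5-C3 bond, the barrier in electronic energy above the separated molecules at ωB97M-V/def2-TZVP//B3LYP-D3(BJ)/def2-SVP in the gas phase of path 2 and that of path 1 lie 0.0 kcal/mol apart, which counts as about the same. Path 1 and path 2 lie too close to name a winner. Across the two pairings, the barrier in electronic energy above the separated molecules at ωB97M-V/def2-TZVP//B3LYP-D3(BJ)/def2-SVP in the gas phase of path 4 lies 1.8 kcal/mol above that of path 1. Path 3 enters the same comparison: the barrier in electronic energy above the separated molecules at ωB97M-V/def2-TZVP//B3LYP-D3(BJ)/def2-SVP in the gas phase of path 1 lies 2.0 kcal/mol below that of path 3. The series shows a range of 2.0 kcal/mol between the lowest and the highest value of the barrier in electronic energy above the separated molecules at ωB97M-V/def2-TZVP//B3LYP-D3(BJ)/def2-SVP in the gas phase in the series.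

What do the four transition states look like? In each, the reacting atoms form a ring of five atoms. For the bonds and atoms at these points, the charges are IAO charges and the bond orders are of Wiberg's kind, in the IAO basis, at B3LYP-D3(BJ)/def2-SVP. The transition state is early in all four paths. Among the forming bonds, on average the two forming bonds stand at 31% of their change in bond order at the transition state of path 1, and on average the two forming bonds stand at 32% of their change in bond order at the transition state of path 2. In the other pairing, on average the two forming bonds stand at 33% of their change in bond order at the transition state of path 3, and on average the two forming bonds stand at 33% of their change in bond order at the transition state of path 4.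

The C5-C3 pairing shows a synchronicity of 0.91 at the transition state of path 1 and a synchronicity of 0.93 at the transition state of path 2. The C5-C1 pairing shows a synchronicity of 0.92 at the transition state of path 3 and a synchronicity of 0.92 at the transition state of path 4. Bond by bond, C5-C3 and N4-C1 are about equally far along at the transition state of path 2, and C5-C1 and N4-C3 are about equally far along at the transition state of path 3. Likewise, C5-C1 and N4-C3 are about equally far along at the transition state of path 4.

The charges on the alkene carbons give one further view of these structures. Path 1 has a charge of -0.18 e on C3 at the transition state of path 1 and a charge of 0.01 e on C1. Path 2 has a charge of -0.17 e on C3 at the transition state of path 2 and a charge of 0.01 e on C1. Path 3 has a charge of -0.19 e on C3 at the transition state of path 3 and a charge of 0.02 e on C1. Path 4 has a charge of -0.19 e on C3 at the transition state of path 4 and a charge of 0.02 e on C1.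

Turning to the products, in rising order of the reaction energy in electronic energy between the separate, relaxed molecules of the two sides at ωB97M-V/def2-TZVP//B3LYP-D3(BJ)/def2-SVP in the gas phase: path 1, -44.5 kcal/mol; path 2, -42.9 kcal/mol; path 4, -40.6 kcal/mol; path 3, -39.2 kcal/mol. Does the reaction energy go along with the barrier here? Among the four paths, in every pair that differs in both, the lower barrier in electronic energy above the separated molecules at ωB97M-V/def2-TZVP//B3LYP-D3(BJ)/def2-SVP in the gas phase goes with the lower reaction energy between the separate, relaxed molecules of the two sides.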